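The reactant `FC(F)(F)c1cccc(/[CH:8]=[CH:3]/[CH:6]=[CH:4]\[CH:9]=[CH2:7])c1` is an open chain of six carbon atoms carrying three double bonds, drawn as C8=C3, C6=C4 and C9=C7. One end of the chain, C8, bears a benzene ring that has a trifluoromethyl group in the meta position; the other end, C7, is an unsubstituted methylene carbon. The middle double bond, between C4 and C6, is drawn cis, and the one next to the aryl group is drawn trans. In the product `FC(F)(F)c1cccc([C@@H:8]2[CH2:7][CH:9]=[CH:4][CH:6]=[CH:3]2)c1` the two chain ends are joined, so a six-membered carbocycle with two double bonds has closed, and C8 has become a stereocentre that still carries the aryl group.

Reading the two drawings side by side gives the bookkeeping of the step. C7-C8 is the one new bond. C7-C9, C4-C6 and C3-C8 each drop to a single bond. C9-C4 and C6-C3 each gain double-bond character. No atom leaves the chain and no hydrogen moves.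

The structures say which bonds change, and they leave the energy open. How high is the saddle point above the open triene, and how does the answer depend on the level at which the energy is evaluated? For what comes next, barriers are counted from the minimum at the reactant end of the path; unless something else is named they are given in electronic energy, in the gas phase, at B3LYP-D3(BJ)/def2-SVP. The saddle point and the minima on both sides of it were optimised at that level; every other level is a single-point energy on those structures. For the ring closure the optimisation level yields a barrier in electronic energy above the minimum at the reactant end of the path at B3LYP-D3(BJ)/def2-SVP in the gas phase that comes to 18.7 kcal/mol, and with it comes a reaction energy of -19.5 kcal/mol in electronic energy between the minima at the two ends of the path at B3LYP-D3(BJ)/def2-SVP in the gas phase.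

What remains when the dispersion correction is left out? The calculation then gives a barrier in electronic energy above the minimum at the reactant end of the path at B3LYP/def2-SVP//B3LYP-D3(BJ)/def2-SVP in the gas phase that comes to 20.7 kcal/mol. The closed ring is reached with a reaction energy of -17.4 kcal/mol in electronic energy between the minima at the two ends of the path at B3LYP/def2-SVP//B3LYP-D3(BJ)/def2-SVP in the gas phase. As for the correction itself, at B3LYP-D3(BJ)/def2-SVP, in electronic energy, the D3(BJ) dispersion term lowers the barrier, counted from the minimum at the reactant end of the path, by 1.9 kcal/mol.

What does the range-separated level, with the same basis set, make of the same step? Its answer is a barrier in electronic energy above the minimum at the reactant end of the path at ωB97X-D/def2-SVP//B3LYP-D3(BJ)/def2-SVP in the gas phase that comes to 21.1 kcal/mol, accompanied by a reaction energy of -25.2 kcal/mol in electronic energy between the minima at the two ends of the path at ωB97X-D/def2-SVP//B3LYP-D3(BJ)/def2-SVP in the gas phase. For the height of the saddle point, set against B3LYP-D3(BJ)/def2-SVP, ωB97X-D/def2-SVP//B3LYP-D3(BJ)/def2-SVP raises the barrier, counted from the minimum at the reactant end of the path, by 2.3 kcal/mol, both in electronic energy in the gas phase.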